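What does it cost to carry through this step: `C(NCc1ccc(cc1)OC)(=O)c1[c:2]([O-:8])c(=S)cc(o1)C.C(=O)(NC)[CH2:6][Cl:3]>>Cc1cc([c:2](c(C(NCc2ccc(cc2)OC)=O)o1)[O:8][CH2:6]C(=O)NC)=S.[Cl-:3]`?

Which bonds have to change? On the left, O8 bears the formal negative charge and is bonded to C2 alone. C6 is a methylene carbon that holds Cl3 and the carbonyl carbon of a methyl amide. In the drawn product O8 is bonded to both C2 and C6, and Cl3 stands alone as chloride. So O8-C6 forms and C6-Cl3 breaks, in the same step. The step is a halide displacement at carbon by an aryloxide.

What surrounds the reacting atoms? C2 belongs to a six-membered ring with one ring oxygen. One ring neighbour of C2 carries the sulfur as a thiocarbonyl group, and the other carries the amide with the methoxybenzyl group. C6 bears two hydrogens beside its carbonyl carbon and Cl3.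

How do O8 and Cl3 stand to each other across C6? The saddle point has an angle O8-C6-Cl3 of 176° at the transition state.

How long are the two reacting bonds? The chloroacetamide has C6-Cl3 of length 1.79 Å at the reactant end of the path, and the product has an O8-C6 length of 1.44 Å at the path's product end. Between these two pictures, the transition state has an O8-C6 length of 1.84 Å and C6-Cl3 at 2.43 Å in the transition state.

How far has each bond changed in that picture? Here, the charges and the Wiberg bond orders stem from GFN2-xTB. The computed structure shows a bond order of 0.48 for O8-C6 in the transition structure and a bond order of 0.33 for C6-Cl3. C2-O8 is drawn as a single bond on both sides, and the calculation gives it a bond order of 1.22 for C2-O8.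

Which of the two molecules gives up charge to the other? The substrate has given up charge at the saddle point, and the chloroacetamide has taken up charge at the saddle point.

How high, then, is the climb? The neural network potential OrbMol v2 gave both energies and geometries. The scale is gas-phase free energy (low modes after Grimme, 1 atm and 298 K), from the separate molecules, save where noted. The step needs a 22.4 kcal/mol barrier. The barrier rests on one initial conformer.

And where does the step end? The computation gives a reaction energy that comes to 17.6 kcal/mol between the separated, relaxed molecules of the two sides. The potential approximates ωB97M-V with def2-TZVPD. The uphill reaction energy belongs to the gas phase, where nothing solvates the small halide ion; in a polar solvent such an alkylation as a rule runs downhill.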